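Student: What has to change, bond by bond, in `COC(=O)CC[CH2:2][c:4]1[n:5][o:8][c:3](=O)[o:9]1>>COC(=O)CC[CH2:2][N:5]=[C:4]=[O:9].O=[C:3]=[O:8]`?

Tutor: One bond has to be made, C2-N5, and three have to be broken: C2-C4, N5-O8 and C3-O9. As drawn, from left to right, this step is a loss of carbon dioxide from a dioxazolone to an isocyanate (the Lossen type). The reactant is a dioxazolone, a ring of five atoms carrying one side chain. Going round that ring, C4 is bonded to N5, N5 to O8, O8 to C3, C3 to O9, and O9 back to C4. C3 also carries a carbonyl oxygen outside the ring. C4 is double-bonded to N5 inside the ring and single-bonded to C2 outside it. C2 is a methylene carbon, one of three in a row that lead to a methyl ester. On the product side stand two separate molecules. One is the isocyanate, where C2 has passed from C4 to N5 and C4-O9 rises to a double bond, with N5, C4 and O9 in a row. The other is carbon dioxide, built from C3, O8 and the carbonyl oxygen on C3, and there O8-C3 rises to a double bond.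

A reaction energy is the difference between the separate, relaxed molecules of the two sides; the geometries come from B3LYP-D3(BJ)/def2-SVP and stay the same at both levels; the energies are electronic, in the gas phase. At B3LYP-D3(BJ)/def2-SVP this step's reaction energy is -37.1 kcal/mol; at B3LYP-D3(BJ)/def2-TZVP it is -41.6 kcal/mol, a shift of -4.5 kcal/mol. In this class, with 256 steps counted, the median shift is -3.9 kcal/mol and eight of ten fall between -4.5 kcal/mol and -3.5 kcal/mol; this step, one of those counted, lies at the lower end of that span. For a further step in this class, take 3.9 kcal/mol off its reaction energy at B3LYP-D3(BJ)/def2-SVP to estimate the one at B3LYP-D3(BJ)/def2-TZVP, usually to within 0.6 kcal/mol, that span's farthest reach from its median; that margin is on the change of level alone. For this step the rule yields -37.1 kcal/mol less 3.9 kcal/mol, that is -41.0 kcal/mol; at B3LYP-D3(BJ)/def2-TZVP the calculation gives -41.6 kcal/mol, 0.6 kcal/mol away, inside the margin.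

How often such an estimate holds was counted on some computed cases of the class; for further cases it may hold less often.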